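What could the forecaster see, and what was closed to it? It had the drawn structures to reason from, and the calculation's numbers stayed out of its reach. The reaction as drawn is `COc1cccc(/[C:5](C)=[S+:6]/[O-:7])c1.FC(F)(F)[C:1]#[CH:4]>>COc1cccc([C@:5]2(C)[S:6][O:7][C:1](C(F)(F)F)=[CH:4]2)c1`. The step drawn here, read from left to right, is a 1,3-dipolar cycloaddition of a sulfine (a thiocarbonyl oxide) to an alkyne. Partner A is `COc1cccc(/[C:5](C)=[S+:6]/[O-:7])c1`, which bears C5, S6 and O7, and partner B is `[CH:4]#[C:1]C(F)(F)F`, which bears C1 and C4. The drawing alone already tells a good deal. C5 bears a methyl group and a methoxyphenyl ring, and it is joined to S6, which is joined to O7. C4 is the terminal carbon of the alkyne, and C1 carries the trifluoromethyl group. In the product C5-C4 and O7-C1 are new bonds, and C5-S6 drops to a single bond. The triple bond C4-C1 appears there as a double bond, inside a five-membered ring of C5, S6, O7, C1 and C4.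

What could be inferred from that much? The forecaster reasoned that the trifluoromethyl group would draw electron density out of the alkyne. It reasoned that this would leave the largest empty-orbital lobe on C4. It expected the filled orbital of the dipole to be concentrated on C5. The forecaster concluded that C5-C4 should be the stronger contact at the saddle point. It expected O7-C1 to be the weaker and distinctly longer contact.

The height of the barrier was a matter of weighing. The forecaster assumed that an alkyne would be a poorer partner than an alkene. It expected the methyl and methoxyphenyl groups to shield C5. It expected the new quaternary centre to cost energy as well. It reasoned that the trifluoromethyl group would push the other way. The forecaster concluded that its estimate of the barrier from the complex should balance these effects. It reasoned that the reaction should release energy, and that the transition state should sit midway along the path.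

What has to be known first is how far apart the reacting atoms stand at the saddle point. The optimised saddle point has a C5-C4 distance of 2.26 Å at the transition state. The forecast of 2.20 Å for C5-C4 was 0.06 Å too short, which counts as a hit. For the carbon-oxygen contact, the structure shows an O7-C1 distance of 2.08 Å. The forecast of 2.36 Å for O7-C1 was 0.28 Å too long. The product end of the path supplies the yardstick, with a C5-C4 distance of 1.52 Å at the product end of the path and an O7-C1 distance of 1.35 Å.

Distances alone leave open how much bonding is present, and that calls for another measure. By bond order is meant the Wiberg bond order in the IAO basis, by charge the IAO charge, at B3LYP-D3(BJ)/def2-SVP. The bond order of C5-C4 at the transition state, 0.31, and that of O7-C1, 0.31, are about the same. Across the three bonds already present in the reactants, the saddle point has a bond order of 1.26 for C5-S6 at the transition state, a bond order of 2.48 for C4-C1 and a bond order of 1.14 for S6-O7. How far have the new bonds come on their way? C5-C4 has covered 31% of the way to its product bond order, and O7-C1 has covered 28% of the way to its product bond order. On average the two forming bonds stand at 30% of their change in bond order. The blind forecast that the transition state would be central does not hold: this is an early transition state. Along the path the bonds change in one stage.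

What does it cost to bring the partners into that shape? What follows is electronic energy at ωB97M-V/def2-TZVP on geometries from B3LYP-D3(BJ)/def2-SVP in the gas phase wherever nothing else is named, with each barrier counted from the complex of the two partners. The bill opens with 13.1 kcal/mol of electronic energy to distort partner A into its transition-state shape at B3LYP-D3(BJ)/def2-SVP in the gas phase. Next comes 10.0 kcal/mol of electronic energy to distort partner B into its transition-state shape at B3LYP-D3(BJ)/def2-SVP in the gas phase. Against this stands an electronic interaction energy of -13.0 kcal/mol between the two distorted partners at the transition state at B3LYP-D3(BJ)/def2-SVP in the gas phase.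

What separates the two ends of the path in energy? The calculation arrives at a reaction energy of -48.3 kcal/mol in electronic energy between the minima at the two ends of the path at ωB97M-V/def2-TZVP//B3LYP-D3(BJ)/def2-SVP in the gas phase. One question remains, and it is how high the saddle point stands. On the geometries optimised at B3LYP-D3(BJ)/def2-SVP, the saddle point's and those of the minima on both sides, the barrier in electronic energy above the complex of the two partners in the gas phase comes to 16.1 kcal/mol at B3LYP-D3(BJ)/def2-SVP, 18.0 kcal/mol at M06-2X/6-31G(d), 14.6 kcal/mol at PBE0-D3(BJ)/def2-SVP, 19.4 kcal/mol at ωB97X-D/def2-SVP and 22.6 kcal/mol at ωB97M-V/def2-TZVP. The blind forecast of 21.0 kcal/mol for the barrier in electronic energy above the complex of the two partners at ωB97M-V/def2-TZVP//B3LYP-D3(BJ)/def2-SVP in the gas phase was 1.6 kcal/mol too low, which counts as a hit.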